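At the reactant end of the path there are two separate molecules, with no bond between them. One is the azide `COc1ccc([N:3]=[N+:7]=[N-:1])cc1`, the other the alkyne `OC[C:2]#[CH:5]`. Written out in full, the step runs `COc1ccc([N:3]=[N+:7]=[N-:1])cc1.OC[C:2]#[CH:5]>>COc1ccc(-[n:3]2[n:7][n:1][cH:5][c:2]2CO)cc1`. As drawn, from left to right, this step is a 1,3-dipolar cycloaddition of an azide to an alkyne.

Take the azide. It is a chain of three nitrogens, N3, N7 and N1, drawn with a positive charge on N7 and a negative charge on N1. N3 is the nitrogen attached to the benzene ring, and that ring carries a methoxy group across from the azide. Now the alkyne. C5 is the end carbon and holds a hydrogen. C2 is the inner carbon and holds the hydroxymethyl group. Comparing the two sides of the drawing, two bonds form: N3-C2 and N1-C5. The product has a five-membered ring of three nitrogens and two carbons. In that ring the aryl group stands on N3, the hydroxymethyl group stands on C2, and C5 keeps its hydrogen. N3 and C2 are neighbours there, so the two substituents end up next to each other. N7 sits between N3 and N1 and carries no substituent. The triple bond C2-C5 of the alkyne has become a ring bond.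

Two conventions come in here. Unless the sentence names something else, read every energy as electronic energy at B3LYP-D3(BJ)/def2-SVP in the gas phase and every barrier as measured from the complex of the two partners. By bond order is meant the Wiberg bond order in the IAO basis, by charge the IAO charge.

The pairs to watch are N3 with C2 and N1 with C5. In the calculation, once 24% of the stretch of the path in which the bonds change lies behind, the electronic energy at B3LYP-D3(BJ)/def2-SVP in the gas phase has come to 18.3 kcal/mol above the complex of the two partners; N3-C2 measures 2.30 Å (bond order 0.19), N1-C5 measures 2.18 Å (0.26). Where does the transition state lie? The transition state lies at 30% of the stretch of the path in which the bonds change. How high is that top? The calculation gives an 18.8 kcal/mol barrier at B3LYP-D3(BJ)/def2-SVP in the gas phase, in electronic energy, above the complex of the two partners. Beside it stands a 23.4 kcal/mol barrier at ωB97M-V/def2-TZVP//B3LYP-D3(BJ)/def2-SVP in the gas phase, in electronic energy, above the complex of the two partners. How far have the two forming bonds come there, taken as a pair? The two forming bonds have made 23% of their change in bond order at the transition state, on average: by that measure (under 40% early, over 60% late) it is early; where it lies on the way, in per cent of the stretch, is another measure. Along the path the bonds change in one stage.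

Back to N3, C2, N1 and C5, now on the descent. Once 98% of the stretch of the path in which the bonds change lies behind, the electronic energy at B3LYP-D3(BJ)/def2-SVP in the gas phase has come to 48.0 kcal/mol below the complex of the two partners; N3-C2 measures 1.46 Å (bond order 1.15), N1-C5 measures 1.38 Å (1.28). From the point at 98% of that stretch the energy has 16.5 kcal/mol yet to fall to the minimum at the product end of the path. For the step as drawn, the calculation has a reaction energy of -64.5 kcal/mol at B3LYP-D3(BJ)/def2-SVP in the gas phase, in electronic energy, between the minima at the two ends of the path.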